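The forecaster could see the drawn structures, the list of bonds that change, and the level and medium of the calculation; no computed energy, length or bond order was available to it. The starting material is `[H]/N=[C:3](\C(C)=O)[C:9](=[O:1])[NH2:4]`. In it the imine carbon C3 carries an acetyl group and the amide carbon C9, and C9 in turn is bonded to the oxygen O1 and to the amino nitrogen N4. The products are carbon monoxide, `[O+:1]#[C-:9]`, and `[H]/N=[C:3](\C(C)=O)[NH2:4]`, in which N4 is attached to C3. Read off the drawings, C9-C3 breaks, C9-N4 breaks, and C3-N4 forms. The amino group thus moves from one carbon to its neighbour while C9 and O1 leave as a diatomic molecule. The three atoms C3, C9 and N4 make up a three-membered ring at the transition state, and O1 stands outside that ring.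

The forecaster pictured a bridging arrangement, and it thought that N4 would span C3 and C9 while the carbonyl fragment departs. The forecaster reasoned that the two bonds of the amide carbon to its neighbours are strong. It reasoned also that the lone pair on nitrogen would have to be diverted from the carbonyl group into the new bond to C3. The overlap in a three-centre geometry was expected to be poor. The forecaster judged that C3 should accept the migrating nitrogen reasonably. From these points a costly climb was expected, of the kind that the forecaster thought typical of thermal losses of carbon monoxide. For the geometry, the nitrogen was expected to lie roughly midway between its old and its new carbon. The forecaster pictured the C3-N4 contact as still long, and it thought that C9-C3 would be stretched a good deal. The forecaster reasoned that bond making and bond breaking would both be advanced and neither complete, so it expected a central transition state.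

The geometry comes next. The new bond ends up with a C3-N4 distance of 1.38 Å at the product end of the path, and the optimised saddle point has a C3-N4 distance of 1.67 Å at the transition state. For this contact, the forecast of 1.95 Å for C3-N4 was 0.28 Å too long. The carbon-carbon bond starts from a C9-C3 distance of 1.52 Å at the reactant end of the path, and the saddle point shows a C9-C3 distance of 1.72 Å at the transition state. The forecast of 2.05 Å for C9-C3 was 0.33 Å too long. The third edge of the ring starts from a C9-N4 distance of 1.35 Å at the reactant end of the path and is found with a C9-N4 distance of 1.61 Å at the transition state.

How far has each bond come in terms of bond order? Throughout, by bond order is meant the Wiberg bond order in the IAO basis, by charge the IAO charge, at B3LYP-D3(BJ)/def2-SVP. In the calculation, C3-N4 stands at 55% of its change in bond order at the transition state. Of the two bonds to C9, C9-C3 stands at 36% of its change in bond order, and C9-N4 stands at 40% of its change in bond order. Over the ring as a whole, on average the three forming and breaking bonds stand at 44% of their change in bond order, and the computed bond orders yield a synchronicity of 0.87 at the transition state. Outside the ring, the carbonyl unit has a C9-O1 bond order of 1.98 at the transition state. As to the course of the path, the path runs in one stage. Concerning the position of the saddle point along it: the blind forecast that the transition state would be central holds: the saddle point is central.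

What remains is the height of the climb. As a convention, energies are given in electronic energy at ωB97M-V/def2-TZVP//B3LYP-D3(BJ)/def2-SVP in the gas phase, unless something else is named, and a barrier is counted from the minimum at the reactant end of the path. Between the ends of the path the calculation finds a 12.0 kcal/mol reaction energy in electronic energy between the minima at the two ends of the path at ωB97M-V/def2-TZVP//B3LYP-D3(BJ)/def2-SVP in the gas phase. The three-membered arrangement of C3, C9 and N4 comes with a barrier of 93.4 kcal/mol in electronic energy above the minimum at the reactant end of the path at ωB97M-V/def2-TZVP//B3LYP-D3(BJ)/def2-SVP in the gas phase. On that quantity, the blind forecast of 62.0 kcal/mol for the barrier in electronic energy above the minimum at the reactant end of the path at ωB97M-V/def2-TZVP//B3LYP-D3(BJ)/def2-SVP in the gas phase was 31.4 kcal/mol too low.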